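`CC(=O)N(C)c1ccc[c:7](-[c:6]2[n:3][o:1][c:5](=O)[o:8]2)c1`

The reactant is a five-membered dioxazolone ring joined through one ring carbon to a benzene ring, and that benzene ring carries a methylated acetamide nitrogen in the meta position. In the labelled drawing, C6 bears the aryl carbon C7 and stands between N3 and O8, while C5 stands between O1 and O8 and carries the carbonyl oxygen. N3 and O1 are bonded to each other, so the ring holds one oxygen-nitrogen bond. The step as drawn is `CC(=O)N(C)c1ccc[c:7](-[c:6]2[n:3][o:1][c:5](=O)[o:8]2)c1>>CC(=O)N(C)c1ccc[c:7]([N:3]=[C:6]=[O:8])c1.O=[C:5]=[O:1]`.

As drawn, from left to right, this step is a loss of carbon dioxide from a dioxazolone to an isocyanate (the Lossen type).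

Comparing the two sides, C7-N3 forms in the step, and C7-C6, N3-O1 and C5-O8 break. The atoms C5 and O1 leave as carbon dioxide, and N3, C6 and O8 remain on the aryl ring as the isocyanate.

The forecaster pictured the aryl group shifting from C6 to an electron-deficient N3, with carbon dioxide expelled in the same motion. It reasoned that the meta acetamide group would neither strongly feed nor strongly drain electron density at C7. The forecaster argued that the barrier should depend mainly on the cost of stretching the oxygen-nitrogen bond and of starting the carbon dioxide loss. The forecaster reasoned that a weak oxygen-nitrogen bond and two ordinary single bonds would be traded for the very strong double bonds of free carbon dioxide and the cumulated double bonds of the isocyanate. It concluded that the reaction energy should be strongly negative.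

To put a figure on the step, the level is ωB97M-V/def2-TZVP//B3LYP-D3(BJ)/def2-SVP in the gas phase and the energies are given in electronic energy, unless something else is named; a barrier is counted from the reactant at its lowest located minimum. The calculation gives a 44.7 kcal/mol barrier in electronic energy above the reactant at its lowest located minimum at ωB97M-V/def2-TZVP//B3LYP-D3(BJ)/def2-SVP in the gas phase. The blind forecast of 37.0 kcal/mol for the barrier in electronic energy above the reactant at its lowest located minimum at ωB97M-V/def2-TZVP//B3LYP-D3(BJ)/def2-SVP in the gas phase was 7.7 kcal/mol too low.

Zero-point energy is the vibrational energy that a molecule keeps even at absolute zero. Including that term, the step carries a 41.1 kcal/mol barrier in electronic energy with zero-point energy above the reactant at its lowest located minimum at ωB97M-V/def2-TZVP//B3LYP-D3(BJ)/def2-SVP in the gas phase. Going from electronic energy to electronic energy with zero-point energy at B3LYP-D3(BJ)/def2-SVP in the gas phase lowers the barrier, counted from the reactant at its lowest located minimum, by 3.6 kcal/mol.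

The next kind of energy brings a 42.0 kcal/mol barrier in enthalpy above the reactant at its lowest located minimum at ωB97M-V/def2-TZVP//B3LYP-D3(BJ)/def2-SVP in the gas phase. Going from electronic energy to enthalpy at B3LYP-D3(BJ)/def2-SVP in the gas phase lowers the barrier, counted from the reactant at its lowest located minimum, by 2.7 kcal/mol.

Free energy then appears as a 39.2 kcal/mol barrier in free energy (harmonic, 1 atm) above the reactant at its lowest located minimum at ωB97M-V/def2-TZVP//B3LYP-D3(BJ)/def2-SVP in the gas phase. Going from electronic energy to free energy (harmonic, 1 atm) at B3LYP-D3(BJ)/def2-SVP in the gas phase lowers the barrier, counted from the reactant at its lowest located minimum, by 5.5 kcal/mol. A different treatment of the low modes yields a 39.9 kcal/mol barrier in free energy (low modes after Grimme, 1 atm) above the reactant at its lowest located minimum at ωB97M-V/def2-TZVP//B3LYP-D3(BJ)/def2-SVP in the gas phase. Going from electronic energy to free energy (low modes after Grimme, 1 atm) at B3LYP-D3(BJ)/def2-SVP in the gas phase lowers the barrier, counted from the reactant at its lowest located minimum, by 4.8 kcal/mol. The other standard state comes with a 39.2 kcal/mol barrier in free energy (harmonic, 1 M) above the reactant at its lowest located minimum at ωB97M-V/def2-TZVP//B3LYP-D3(BJ)/def2-SVP in the gas phase and a 39.9 kcal/mol barrier in free energy (low modes after Grimme, 1 M) above the reactant at its lowest located minimum at ωB97M-V/def2-TZVP//B3LYP-D3(BJ)/def2-SVP in the gas phase.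

The choice of functional and basis set is the remaining question for the saddle point. The barrier in electronic energy above the reactant at its lowest located minimum in the gas phase, always with the saddle point and the minima on both sides as optimised at B3LYP-D3(BJ)/def2-SVP, comes to 42.1 kcal/mol at B3LYP-D3(BJ)/def2-SVP, 41.2 kcal/mol at B3LYP-D3(BJ)/6-31G(d), 47.1 kcal/mol at M06-2X/6-311+G(d,p), 42.6 kcal/mol at ωB97X-D/6-311+G(d,p) and 44.7 kcal/mol at ωB97M-V/def2-TZVP. In electronic energy in the gas phase, the change from B3LYP-D3(BJ)/def2-SVP to M06-2X/6-311+G(d,p)//B3LYP-D3(BJ)/def2-SVP raises the barrier, counted from the reactant at its lowest located minimum, by 5.0 kcal/mol. In electronic energy in the gas phase, the change from B3LYP-D3(BJ)/def2-SVP to ωB97X-D/6-311+G(d,p)//B3LYP-D3(BJ)/def2-SVP moves the barrier, counted from the reactant at its lowest located minimum, by 0.5 kcal/mol, which counts as about the same. In electronic energy in the gas phase, the change from B3LYP-D3(BJ)/def2-SVP to B3LYP-D3(BJ)/6-31G(d)//B3LYP-D3(BJ)/def2-SVP moves the barrier, counted from the reactant at its lowest located minimum, by 0.9 kcal/mol, which counts as about the same.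

The step closes with a reaction energy in electronic energy between the minima at the two ends of the path at ωB97M-V/def2-TZVP//B3LYP-D3(BJ)/def2-SVP in the gas phase that comes to -41.3 kcal/mol. The geometry's own level has a reaction energy in electronic energy between the minima at the two ends of the path at B3LYP-D3(BJ)/def2-SVP in the gas phase that comes to -46.2 kcal/mol. The calculation adds a reaction energy in electronic energy between the separate, relaxed molecules of the two sides at ωB97M-V/def2-TZVP//B3LYP-D3(BJ)/def2-SVP in the gas phase that comes to -38.7 kcal/mol. The blind forecast of -55.0 kcal/mol for the reaction energy in electronic energy between the separate, relaxed molecules of the two sides at ωB97M-V/def2-TZVP//B3LYP-D3(BJ)/def2-SVP in the gas phase was 16.3 kcal/mol too low.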